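`COC(=O)CC[C@@H:4]([CH2:2]C)[O:1][C:8](SC)=[S:9]>>COC(=O)CC/[CH:4]=[CH:2]\C.CS[C:8](=[O:1])[SH:9]`

`CCOC(=O)C[C@@H:4]([CH2:2]C)[O:1][C:8](SC)=[S:9]>>CCOC(=O)C/[CH:4]=[CH:2]\C.CS[C:8](=[O:1])[SH:9]`

One class holds both reactions shown: taken from left to right as drawn, either one is a Chugaev elimination.

The (methoxycarbonyl)methyl member and the ethoxycarbonyl member share the same reacting atoms under the same labels. On the left-hand side of each stands a single molecule. Its ring-free carbon skeleton has C4 bound to O1 and to C2, the methylene of an ethyl group, which carries H2. O1 is bound to C8, and C8 bears the thione sulfur S9 and a methylsulfanyl group. On the right-hand side of each stand two molecules: an alkene, with a methyl group on C2, and a small sulfur compound built around C8. H2-S9 forms, H2-C2 breaks and C4-O1 breaks. C2-C4 rises to a double bond, O1-C8 rises to a double bond, and C8-S9 drops to a single bond. The one group that is changed stands on the methylene bound to C4: a (methoxycarbonyl)methyl group in the (methoxycarbonyl)methyl member, an ethoxycarbonyl group in the ethoxycarbonyl member. That methylene is next to C4, which places the changed group further off from the atoms whose bonds change. It keeps this place on both sides, and on the right-hand side it belongs to the alkene.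

The reaction energies compared are electronic ones, from the single level B3LYP-D3(BJ)/def2-SVP; lower means more negative or less positive, and a lower member is named only where the two differ by more than 1.0 kcal/mol; both reaction energies are defined alike: the difference between the separate, relaxed molecules of the two sides, with the left-hand side subtracted; the four numbers rest on the structures optimised in the gas phase. Taken in the gas phase, the reaction energy is 18.2 kcal/mol in the (methoxycarbonyl)methyl member's case and 19.7 kcal/mol in the ethoxycarbonyl member's, so that the (methoxycarbonyl)methyl member lies 1.5 kcal/mol lower. The (methoxycarbonyl)methyl member has a reaction energy of 17.3 kcal/mol in a conductor-like polarizable continuum model of acetonitrile, the ethoxycarbonyl member one of 18.3 kcal/mol: too close to call, the difference being 1.0 kcal/mol. Subtracting the (methoxycarbonyl)methyl member's reaction energy from the ethoxycarbonyl member's gives the energy of a formal exchange: the ethoxycarbonyl member's reaction forwards, the (methoxycarbonyl)methyl member's backwards. On going from the gas phase to the conductor-like model of acetonitrile the reaction energy of the (methoxycarbonyl)methyl member shifts by -0.9 kcal/mol, the one of the ethoxycarbonyl member by -1.4 kcal/mol: the difference goes from +1.5 kcal/mol to +1.0 kcal/mol, a change of 0.5 kcal/mol. The count for this class covers 124 pairs built from 141 reactions: a reaction energy shifts by 1.2 kcal/mol in the median, a difference by 0.6 kcal/mol (sizes only); eight in ten differences change by 1.2 kcal/mol at most; a lower member is named in the gas phase in 96 pairs; in the conductor-like model of acetonitrile that member stays lower in 84, gives way in none, and the call is too close in 12; this pair was itself counted for the class. Looking ahead to the next pair of this class, take the difference in the conductor-like model of acetonitrile to be its value in the gas phase: within 1.2 kcal/mol of that value eight times out of ten; the lower member stays the lower in 84 of 96 pairs that can be ranked; single reaction energies are shifted at least twice as much, 1.2 kcal/mol against 0.6 kcal/mol in the median; agreement between the two settings is counted; the accuracy of the continuum model is a separate matter. This pair's own difference changes by 0.5 kcal/mol between the two settings, within the rule's 1.2 kcal/mol; in the gas phase the lower reaction energy belongs to the (methoxycarbonyl)methyl member; in the conductor-like model of acetonitrile the call is too close.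

How often such an estimate holds was counted on some computed cases of the class; for further cases it may hold less often.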